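Groups first, in `CC(=O)[N-:5][N+:3](C)=[CH2:1].CO[C:2]#[CH:9]>>CO[C:2]1=[CH:9][CH2:1][N:3](C)[N:5]1C(C)=O`: N5 carries an acetyl group and a formal negative charge, and its neighbour N3 carries a methyl group and a formal positive charge. N3 is double-bonded to C1, a methylene end with two hydrogens and no other substituent. The first molecule is neutral overall, with its two opposite charges on adjacent nitrogens. The second molecule is methoxyacetylene: C2 carries the methoxy group through its oxygen, C9 carries a single hydrogen, and a triple bond joins the two carbons. The molecules meet at both ends of each reacting unit. The methylene carbon C1 attaches to the hydrogen-bearing alkyne carbon C9 as the new bond C1-C9 forms. The acetyl-bearing nitrogen N5 attaches to the methoxy-bearing alkyne carbon C2 as the new bond N5-C2 forms. C1-N3 drops to a single bond, and C9-C2 drops to a double bond. The product holds one new five-membered ring, with its two nitrogens adjacent, and it has no formal charges. C1 now bears C9 in place of its old double bond to N3, and N5 now bears C2 as its third neighbour.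

Of this reaction's class 42 reactions are computed by us and summarised on a card (the numbers of one class's reactions, counted together); each is, as drawn, a 1,3-dipolar cycloaddition of an azomethine imine to an alkyne; without exception they pair an azomethine imine with a terminal alkyne; where a reaction has more than one path, the card counts the one that bonds the substituted carbon of the alkyne to the nitrogen end of the dipole. All energies here are electronic, at ωB97M-V/def2-TZVP//B3LYP-D3(BJ)/def2-SVP in the gas phase, and a barrier is measured from the separated molecules. Half of the card's barriers lie under 9.9 kcal/mol, half over it; the middle eight tenths reach from 4.4 kcal/mol to 13.3 kcal/mol. With each member left out in turn, the median of the others misses its barrier by 2.7 kcal/mol on the mean and comes within two kcal/mol for 43% of them. Made without this reaction, the estimate is 9.9 kcal/mol. Computed, this reaction's barrier comes to 10.1 kcal/mol. This barrier lies inside the span in which eight of ten of the card's barriers lie. The estimate stands 0.2 kcal/mol too low, which is smaller than the 2.7 kcal/mol that the card errs by on the mean. At the saddle point, eight of ten of the card's reactions show C1-C9 at 2.05 Å to 2.28 Å; estimate 2.15 Å, calculation 2.16 Å; eight of ten of the card's reactions show N5-C2 at 2.39 Å to 2.62 Å; estimate 2.50 Å, calculation 2.54 Å.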